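`CC(=O)[N-:6][N+:9](C)=[CH2:2].C[C:5]#[CH:8]>>CC(=O)[N:6]1[N:9](C)[CH2:2][CH:8]=[C:5]1C`

`CC(=O)[N-:6][N+:9](C)=[CH2:2].Cl[C:5]#[CH:8]>>CC(=O)[N:6]1[N:9](C)[CH2:2][CH:8]=[C:5]1Cl`

Read from left to right, both reactions drawn here are of one class: each is a 1,3-dipolar cycloaddition of an azomethine imine to an alkyne.

One group separates the two drawings: the methyl member has a methyl group on C5 of the alkyne, and the chloro member has a chlorine atom there. Every other atom is identical. The alkyne is terminal in both, with a hydrogen on C8 and the varied group on C5; the methyl member's alkyne is propyne, the chloro member's chloroacetylene. The azomethine imine partner is one molecule, used in both reactions. Its N6 carries an acetyl group and the formal negative charge, and its N9 carries a methyl group and the formal positive charge. N9 is double-bonded to the methylene carbon C2.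

In both members, C2-C8 forms and N6-C5 forms. C2-N9 drops to a single bond, and the triple bond C8-C5 drops to a double bond. The varied group therefore stands directly on a reacting atom: C5 takes the new bond to N6 and keeps its group.

Each product is a five-membered ring with two neighbouring nitrogens and three carbons, and it carries no formal charges. Around the ring the atoms run N6, N9, C2, C8, C5, with the acetyl group still on N6 and the methyl group still on N9.

Gaps of 1.0 kcal/mol or less are left uncalled; electronic energy and the level B3LYP-D3(BJ)/def2-SVP apply to every barrier here; both media use one set of geometries, optimised in the gas phase; either member's barrier starts from the separated molecules.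

The methyl member comes to a barrier of 8.8 kcal/mol in the gas phase, the chloro member to one of 7.9 kcal/mol; the gap, 0.9 kcal/mol, is too close to call.

For the methyl member the barrier in a conductor-like polarizable continuum model of acetonitrile is 11.0 kcal/mol, for the chloro member it is 9.6 kcal/mol; the chloro member's is the lower by 1.4 kcal/mol.

The methyl member's barrier moves by +2.2 kcal/mol from the gas phase to the conductor-like model of acetonitrile, the chloro member's by +1.7 kcal/mol; the gap, the chloro member's barrier less the methyl member's, goes from -0.9 kcal/mol to -1.4 kcal/mol: a move of 0.5 kcal/mol.

Across 57 counted pairs of 70 reactions in this class, a single barrier moves by a median of 2.3 kcal/mol, the gap of a pair by a median of 0.5 kcal/mol, signs left aside; eight of ten gaps stay within 0.9 kcal/mol; of the 42 pairs whose gap is called in the gas phase, the order in the conductor-like model of acetonitrile is the same in 36, the reverse in none and too close to call in 6; the count takes in this pair too.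

If a further pair of this class is in question, the estimate of the gap in the conductor-like model of acetonitrile is the gap in the gas phase, to within 0.9 kcal/mol in eight cases of ten; the barriers themselves move at least twice as far: 2.3 kcal/mol in the median against 0.5 kcal/mol; the 0.9 kcal/mol comes from the spread of the gaps' moves and says nothing of the error of the continuum model.

For this pair the gap's move is 0.5 kcal/mol: within the 0.9 kcal/mol that covers eight cases of ten; and an order that cannot be called in the gas phase is called in the conductor-like model of acetonitrile: the lower barrier is the chloro member's.

How often such an estimate holds was counted on some computed cases of the class; for further cases it may hold less often.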